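`CC(C)O[C@@H:8]1[C:9](C)=[CH:1][S:7]1>>CC(C)O/[CH:8]=[C:9](\C)[CH:1]=[S:7]`

`C[C:9]1=[CH:1][S:7][C@@H:8]1Br>>C/[C:9]([CH:1]=[S:7])=[CH:8]\Br`

Taken from left to right as drawn, the one reaction is a four-electron ring opening of a 2H-thiete and so is the other.

The single change between the two structures is the group on C8: the isopropoxy member bears an isopropoxy group there, bound through its oxygen, and the bromo member bears a bromine atom. Each left-hand side is a four-membered ring of one sulfur and three carbon atoms. In that ring, S7 is bonded to C1 and to C8, and C1 is double-bonded to C9. Each right-hand side is an open chain running S7, C1, C9, C8. In both reactions, S7-C8 breaks, S7-C1 rises to a double bond, C9-C8 rises to a double bond, and C1-C9 drops to a single bond. The changed group sits directly on an atom whose bonds change: on the left-hand side on the ring carbon C8 joined to S7, on the right-hand side on C8 as the chain end of the C9-C8 double bond.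

One definition serves both members: right-hand side less left-hand side, taken between the reactant and the product, each at its lowest located minimum; neither the kind of energy nor the medium changes: each number is an electronic reaction energy in the gas phase; lower means more negative or less positive, and a lower member is named only where the two differ by more than 1.0 kcal/mol; at neither level is a structure relaxed again: reactants and products stand as optimised at B3LYP-D3(BJ)/def2-SVP.

For the reaction energy at B3LYP/def2-SVP the calculation returns -16.8 kcal/mol for the isopropoxy member and -10.1 kcal/mol for the bromo member: a difference of 6.7 kcal/mol, and the isopropoxy member lies lower.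

Taken at B3LYP-D3(BJ)/def2-SVP, the reaction energy is -15.8 kcal/mol in the isopropoxy member's case and -9.9 kcal/mol in the bromo member's; the isopropoxy member's reaction energy is the lower of the two, by 5.9 kcal/mol.

The bromo member's reaction energy less the isopropoxy member's equals the energy of an exchange on paper, in which the bromo member's reaction runs forwards and the isopropoxy member's backwards.

From B3LYP/def2-SVP to B3LYP-D3(BJ)/def2-SVP, +1.0 kcal/mol is the shift of the isopropoxy member's reaction energy and +0.2 kcal/mol that of the bromo member's; the difference between the two changes by 0.8 kcal/mol, from +6.7 kcal/mol to +5.9 kcal/mol.

For 54 pairs from 45 reactions of the class, signs aside, the median is 1.0 kcal/mol for a reaction energy's shift and 0.5 kcal/mol for a difference's change, and 0.7 kcal/mol bounds the change in eight pairs out of ten; ranking is possible at B3LYP/def2-SVP for 37 pairs: at B3LYP-D3(BJ)/def2-SVP the ranking comes out the same in 36, opposite in none, too close to call in 1; this pair is part of that count.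

On a further pair from this class, the difference at B3LYP/def2-SVP serves as the estimate at B3LYP-D3(BJ)/def2-SVP, to within 0.7 kcal/mol eight times out of ten; of the 37 ranked pairs the ranking survives in 36; for a single reaction energy the median shift is 1.0 kcal/mol, two times the difference's 0.5 kcal/mol or more; whether either level is right in itself, these counts do not say.

Carried over unchanged, this pair's difference would be off by 0.8 kcal/mol, outside the 0.7 kcal/mol allowed; at B3LYP/def2-SVP as at B3LYP-D3(BJ)/def2-SVP, the lower reaction energy belongs to the isopropoxy member.

How often such an estimate holds was counted on some computed cases of the class; for further cases it may hold less often.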